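A forecaster looking at this step could see the two structures, the bonds that change, the level, the medium and the question asked; it could see no number from any calculation. The reaction as drawn is `N#Cc1ccc([N:3]=[N+:8]=[N-:7])cc1.C/[CH:9]=[CH:4]\C=O>>C[C@H:9]1[N:7]=[N:8][N:3](c2ccc(C#N)cc2)[C@H:4]1C=O`. The step drawn here, read from left to right, is a 1,3-dipolar cycloaddition of an azide to an alkene. Partner A is `N#Cc1ccc([N:3]=[N+:8]=[N-:7])cc1`, which bears N3, N7 and N8, and partner B is `C/[CH:9]=[CH:4]\C=O`, which bears C4 and C9.

In partner A the azide chain runs from N3 through N8 to N7. N3 is bonded to the aryl ring, which carries a cyano group para to it. N8 bears the formal positive charge and N7, the terminal atom, bears the formal negative one. In partner B the double bond C4-C9 is drawn cis, with a methyl group on C9 and an aldehyde group on C4. The product is a five-membered ring of N3, N8, N7, C9 and C4. N3-C4 forms and N7-C9 forms, and these are the two new bonds. C4-C9 drops to a single bond, and N3-N8 drops to a single bond too. The path followed here is s-trans: the oxygen of the carbonyl group on C4 lies on the side of its bond to C4 away from the double bond C4-C9.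

The forecaster mistook N7 for the nucleophilic end, which in an azide is the substituted nitrogen, here N3. It judged C9, the carbon with the methyl group, to be the electrophilic end of the alkene. From these two ends the forecaster inferred a clearly uneven transition state with N7-C9 as the shorter forming bond. It expected N3-C4 to be the longer one, since the aryl ring would encumber N3. It guessed a distance for each of the two bonds.

The forecaster reasoned that the cyano group would draw electron density out of the azide and lower its nucleophilicity. It argued that the aldehyde group would make the alkene electron-poor as well. Two electron-poor partners should weaken the leading orbital interaction. The forecaster thought that this weakness would push the barrier up. It expected the free energy counted from the prereactive complex to carry the full cost of organizing two partners into one ring. It guessed a barrier from these costs. Both forming bonds were expected to stand roughly midway between van der Waals contact and their product lengths, and the forecaster concluded that the transition state would be central.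

The calculation takes up these items one at a time. Along the path the bonds change in one stage. The saddle point has an N7-C9 distance of 1.99 Å at the transition state. The forecast of 2.08 Å for N7-C9 is 0.09 Å longer than the calculated value and counts as a hit. For N3-C4 the optimised structure has an N3-C4 distance of 2.19 Å. The forecast of 2.32 Å for N3-C4 is 0.13 Å longer than the calculated value and counts as a hit. N7-C9 at the transition state, 1.99 Å, is shorter than N3-C4, 2.19 Å. The product end of the path has an N7-C9 distance of 1.48 Å at the product end of the path and an N3-C4 distance of 1.46 Å.

The next question is the height of the climb. Here the level is ωB97M-V/def2-TZVP//B3LYP-D3(BJ)/def2-SVP in the gas phase, energies are told in free energy (low modes after Grimme, 1 M) and a barrier is measured from the complex of the two partners, save where something else is named. Among the frontier orbitals of the two partners, the gap from the HOMO of partner B to the LUMO of partner A at B3LYP-D3(BJ)/def2-SVP, 4.8 eV, is smaller than the gap from the HOMO of partner A to the LUMO of partner B at B3LYP-D3(BJ)/def2-SVP, 5.2 eV. Bending the partners into their saddle-point shapes has its price: the electronic distortion energy of partner A at B3LYP-D3(BJ)/def2-SVP in the gas phase, 24.1 kcal/mol, is larger than that of partner B, 9.5 kcal/mol. The contact between them brings an electronic interaction energy of -20.6 kcal/mol between the two distorted partners at the transition state at B3LYP-D3(BJ)/def2-SVP in the gas phase. Starting from the separated molecules, the computed structures give a barrier of 13.1 kcal/mol above the separated molecules, in electronic energy at B3LYP-D3(BJ)/def2-SVP in the gas phase. From the complex, the climb comes out as a barrier of 26.4 kcal/mol above the complex of the two partners, in free energy (low modes after Grimme, 1 M) at ωB97M-V/def2-TZVP//B3LYP-D3(BJ)/def2-SVP in the gas phase. The blind forecast of 26.5 kcal/mol for the barrier in free energy (low modes after Grimme, 1 M) above the complex of the two partners at ωB97M-V/def2-TZVP//B3LYP-D3(BJ)/def2-SVP in the gas phase lies 0.1 kcal/mol over the calculated value and counts as a hit. Closing the ring comes with a reaction energy of -18.7 kcal/mol between the minima at the two ends of the path, in free energy (low modes after Grimme, 1 M) at ωB97M-V/def2-TZVP//B3LYP-D3(BJ)/def2-SVP in the gas phase.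

Charges are IAO charges and bond orders are Wiberg bond orders in the IAO basis, at B3LYP-D3(BJ)/def2-SVP. How far have the bonds come at the saddle point? The forming bonds show an N3-C4 bond order of 0.30 at the transition state and an N7-C9 bond order of 0.45. The bonds inside the partners show an N3-N8 bond order of 1.40, a C4-C9 bond order of 1.41 and an N8-N7 bond order of 2.03. N3-C4 has covered 31% of the way to its product bond order, and N7-C9 has covered 46% of the way to its product bond order. On average the two forming bonds stand at 38% of their change in bond order, with a synchronicity of 0.80 at the transition state. For the position of the saddle point along the path, the blind forecast that the transition state would be central does not hold: the transition state is early.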